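What do I actually quote as the barrier for this step? Start with what is drawn: `C[CH:7]=[N+:8]=[N-:3].COC[C:9](C)=[CH2:1]>>COC[C@:9]1(C)[N:3]=[N:8][C@H:7](C)[CH2:1]1`. The diazo carbon C7 carries a methyl group and one hydrogen, and it is bonded to N8, which is bonded to N3. On the alkene, C1 is a bare methylene end, while C9 carries a methyl group and a methoxymethyl group.

As drawn, from left to right, this step is a 1,3-dipolar cycloaddition of a diazo compound to an alkene.

Two bonds form, C7-C1 and N3-C9, and C7-N8 and C1-C9 each drop to a single bond. The ring of the product holds five atoms.

The forecaster reasoned that the groups on C9 are weak alkyl-type donors. It reasoned that the partners have no strong frontier-orbital pull between them. The forecaster expected the quaternary centre at C9 to cost more than the parent reaction of unsubstituted partners would. The forecaster expected a barrier above the lowest values for such additions. The forecaster expected energy to be released on trading two pi bonds for two sigma bonds, and it thought the new ring would take back only part of that gain.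

Before any energy, fix the convention: unless something else is named, barriers are counted from the separated molecules and given in electronic energy, in the gas phase, at ωB97M-V/def2-TZVP//B3LYP-D3(BJ)/def2-SVP. For the bare electronic energy the calculation gives a barrier of 14.3 kcal/mol at ωB97M-V/def2-TZVP//B3LYP-D3(BJ)/def2-SVP in the gas phase, in electronic energy, above the separated molecules. On the height of this barrier, the blind forecast of 17.0 kcal/mol for the barrier in electronic energy above the separated molecules at ωB97M-V/def2-TZVP//B3LYP-D3(BJ)/def2-SVP in the gas phase lies 2.7 kcal/mol over the calculated value.

Now walk through the kinds of energy, one at a time. Zero-point energy comes next, and the saddle point stands at a barrier of 15.8 kcal/mol at ωB97M-V/def2-TZVP//B3LYP-D3(BJ)/def2-SVP in the gas phase, in electronic energy with zero-point energy, above the separated molecules. The enthalpy of activation is the heat that must go in, at constant pressure, to take the reactants to the transition state. For that quantity the calculation has a barrier of 15.0 kcal/mol at ωB97M-V/def2-TZVP//B3LYP-D3(BJ)/def2-SVP in the gas phase, in enthalpy, above the separated molecules. Free energy follows, with a barrier of 28.7 kcal/mol at ωB97M-V/def2-TZVP//B3LYP-D3(BJ)/def2-SVP in the gas phase, in free energy (harmonic, 1 atm), above the separated molecules. Going from electronic energy to free energy (harmonic, 1 atm) at B3LYP-D3(BJ)/def2-SVP in the gas phase raises the barrier, counted from the separated molecules, by 14.4 kcal/mol. With its low modes treated differently, the same saddle point carries a barrier of 28.9 kcal/mol at ωB97M-V/def2-TZVP//B3LYP-D3(BJ)/def2-SVP in the gas phase, in free energy (low modes after Grimme, 1 atm), above the separated molecules. A change of standard state brings a barrier of 26.8 kcal/mol at ωB97M-V/def2-TZVP//B3LYP-D3(BJ)/def2-SVP in the gas phase, in free energy (harmonic, 1 M), above the separated molecules. The last kind, with both changes, stands at a barrier of 27.0 kcal/mol at ωB97M-V/def2-TZVP//B3LYP-D3(BJ)/def2-SVP in the gas phase, in free energy (low modes after Grimme, 1 M), above the separated molecules.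

So much for the kind of energy; now keep the geometries and change the method. Level after level on the same structures (the saddle point and the minima on both sides, from B3LYP-D3(BJ)/def2-SVP), the barrier in electronic energy above the separated molecules in the gas phase reads 10.7 kcal/mol at B3LYP-D3(BJ)/def2-SVP, 16.8 kcal/mol at B3LYP/6-31G(d), 10.3 kcal/mol at PBE0-D3(BJ)/def2-SVP, 13.9 kcal/mol at ωB97X-D/def2-SVP and 14.3 kcal/mol at ωB97M-V/def2-TZVP. Each of these can then be set against the level that produced the geometry. Going from B3LYP-D3(BJ)/def2-SVP to B3LYP/6-31G(d)//B3LYP-D3(BJ)/def2-SVP, in electronic energy in the gas phase, raises the barrier, counted from the separated molecules, by 6.1 kcal/mol. Going from B3LYP-D3(BJ)/def2-SVP to PBE0-D3(BJ)/def2-SVP//B3LYP-D3(BJ)/def2-SVP, in electronic energy in the gas phase, moves the barrier, counted from the separated molecules, by 0.4 kcal/mol: the two values count as about the same. Going from B3LYP-D3(BJ)/def2-SVP to ωB97X-D/def2-SVP//B3LYP-D3(BJ)/def2-SVP, in electronic energy in the gas phase, raises the barrier, counted from the separated molecules, by 3.2 kcal/mol.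

Last, look at where the step leads. The path closes with a -37.8 kcal/mol reaction energy at ωB97M-V/def2-TZVP//B3LYP-D3(BJ)/def2-SVP in the gas phase, in electronic energy, between the minima at the two ends of the path. The geometry's own method gives a -30.6 kcal/mol reaction energy at B3LYP-D3(BJ)/def2-SVP in the gas phase, in electronic energy, between the minima at the two ends of the path. The calculation also has a -43.9 kcal/mol reaction energy at ωB97M-V/def2-TZVP//B3LYP-D3(BJ)/def2-SVP in the gas phase, in electronic energy, between the separate, relaxed molecules of the two sides. The blind forecast of -39.0 kcal/mol for the reaction energy in electronic energy between the separate, relaxed molecules of the two sides at ωB97M-V/def2-TZVP//B3LYP-D3(BJ)/def2-SVP in the gas phase lies 4.9 kcal/mol over the calculated value.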